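`C[B:5](C)[C@H:4]1[CH:2]=[CH:3][CH:1]=[C:8]1C1CC1>>C[B:5](C)[C@@H:2]1[CH:4]=[C:8](C2CC2)[CH:1]=[CH:3]1`

`C[B:5](C)[C@H:4]1[CH:2]=[CH:3][CH:1]=[C:8]1c1c(F)c(F)c(F)c(F)c1F>>C[B:5](C)[C@@H:2]1[CH:4]=[C:8](c2c(F)c(F)c(F)c(F)c2F)[CH:1]=[CH:3]1`

Taken from left to right as drawn, the one reaction is a [1,5]-sigmatropic shift of a boryl group around a cyclopentadiene ring and so is the other.

The single change between the two structures is the group on C8: cyclopropyl in the cyclopropyl member, pentafluorophenyl in the pentafluorophenyl member. The first of these groups is a three-membered carbon ring; the second is a benzene ring carrying five fluorine atoms; each is joined through one of its ring carbons. The left-hand side of each reaction is a five-membered carbon ring bearing a dimethylboryl group and the changed group. There the boron atom B5 stands on C4, a saturated ring carbon that also carries a hydrogen. On the right-hand side of each reaction, B5 stands on C2, and C2 is now the saturated ring carbon with its hydrogen. The two reactions are alike in their bond changes. The B5-C2 bond forms and the B5-C4 bond breaks. In the ring, C4-C8 rises to a double bond and C3-C1 rises to a double bond, while C2-C3 drops to a single bond and C1-C8 drops to a single bond. The changed group stays bonded to C8 on both sides, and C8 is itself an atom of two of these ring bonds. On the left-hand side, the group's ring carbon C8 is next to C4, the carbon bearing boron. On the right-hand side, C8 is two ring bonds from C2, the carbon bearing boron, with C4 between them.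

The four numbers rest on the structures optimised at B3LYP-D3(BJ)/def2-SVP; the reaction energies compared are electronic ones, for the gas phase; for both members the reaction energy is taken between the reactant and the product, each at its lowest located minimum, right-hand side less left-hand side; two reaction energies within 1.0 kcal/mol of each other are too close to call; otherwise the more negative one is named as the lower.

At B3LYP/def2-SVP the reaction energy of the cyclopropyl member is -0.2 kcal/mol and that of the pentafluorophenyl member 2.8 kcal/mol; the two differ by 3.0 kcal/mol, with the cyclopropyl member the lower.

The reaction energies at B3LYP-D3(BJ)/def2-SVP are 1.1 kcal/mol (the cyclopropyl member) and 4.2 kcal/mol (the pentafluorophenyl member); the cyclopropyl member's reaction energy is the lower of the two, by 3.1 kcal/mol.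

Subtracting the cyclopropyl member's reaction energy from the pentafluorophenyl member's gives the energy of a formal exchange: the pentafluorophenyl member's reaction forwards, the cyclopropyl member's backwards.

The shifts from B3LYP/def2-SVP to B3LYP-D3(BJ)/def2-SVP are +1.3 kcal/mol (the cyclopropyl member) and +1.4 kcal/mol (the pentafluorophenyl member); the difference between the two changes by 0.1 kcal/mol, from +3.0 kcal/mol to +3.1 kcal/mol.

For 71 pairs from 53 reactions of the class, a reaction energy shifts by 1.2 kcal/mol in the median, a difference by 0.5 kcal/mol (sizes only); eight in ten differences change by 0.9 kcal/mol at most; a lower member is named at B3LYP/def2-SVP in 41 pairs; at B3LYP-D3(BJ)/def2-SVP that member stays lower in 36, gives way in none, and the call is too close in 5; that count includes this pair.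

On a further pair from this class, estimate the difference at B3LYP-D3(BJ)/def2-SVP by the one at B3LYP/def2-SVP; eight times out of ten the two lie within 0.9 kcal/mol; of the 41 ranked pairs the ranking survives in 36; single reaction energies are shifted at least twice as much, 1.2 kcal/mol against 0.5 kcal/mol in the median; agreement between the two settings is counted; the accuracy of either level is a separate matter.

Held against that rule, this pair's difference changes by 0.1 kcal/mol, within the rule's 0.9 kcal/mol; the ranking is the same both times: the cyclopropyl member lies lower at B3LYP/def2-SVP and at B3LYP-D3(BJ)/def2-SVP.

How often such an estimate holds was counted on some computed cases of the class; for further cases it may hold less often.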